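Which groups sit on the reacting atoms in `CO[C:3]1=[N:8][C@H:4](c2ccc([N+](=O)[O-])cc2)[CH2:1]1>>CO[C:3](/[N:8]=[CH:4]/c1ccc([N+](=O)[O-])cc1)=[CH2:1]`?

C3 carries a methoxy group, joined through its oxygen, and has a double bond to N8. C4 carries one hydrogen and a phenyl ring, and the nitro group of that ring stands para to the ring carbon joined to C4. With these four different neighbours, C4 is a stereocentre as drawn. C1 is a methylene group with two hydrogens and no other substituent. N8 has no substituent at all, and its two bonds in the reactant lead to C3 and C4.

How are these atoms connected? The reactant holds a four-membered ring of three carbons and one nitrogen. Around that ring run C3, N8, C4 and C1, and C1 closes back onto C3.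

As drawn, from left to right, this step is a four-electron ring opening of a 1-azetine.

Which connection is lost? C1-C4 breaks, and this bond joins the methylene carbon to the carbon that carries the aryl ring. It is the one bond on the list of changes that disappears. No pair of atoms becomes newly connected in this step.

What becomes of the three ring bonds that remain? C1-C3 rises to a double bond. N8-C4 rises to a double bond. C3-N8 drops to a single bond.

What is new in the product? It is an open chain with two double bonds, one at each end of the C3-N8 link. C3 now bears the methoxy group and a terminal methylene, and C4 now bears one hydrogen and the aryl ring in an imine unit, with its stereocentre gone. The methoxy group and the nitro-substituted ring are drawn the same on both sides of the arrow.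

Counted from the reactant at its lowest located minimum; in this class one molecule passes through the saddle point; all at B3LYP-D3(BJ)/def2-SVP, geometries and harmonic frequencies too, as an ideal gas at 298.15 K and 1 atm. Added here are the changes in zero-point energy and thermal enthalpy and the entropy term, which is minus the temperature times the change in entropy. A correction of -1.4 kcal/mol leads from 29.5 kcal/mol in electronic energy to 28.1 kcal/mol in free energy. In the 329 reactions counted for this class the median correction is -1.6 kcal/mol, four in five from -2.4 kcal/mol to -1.1 kcal/mol; here it lies inside that range. What to try on a further reaction of the class: take off 1.6 kcal/mol, allow a margin of 0.8 kcal/mol; at least four cases in five stayed inside that. Here: 27.9 kcal/mol with the median correction, 28.1 kcal/mol by the calculation: 0.2 kcal/mol apart, inside the margin.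

How often such an estimate holds was counted on some computed cases of the class; for further cases it may hold less often.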